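`C=C[N:3]=[N+:1]=[N-:4].CCC(=O)/[CH:9]=[CH:7]/C`

Ring of five atoms to keep in view: N3, N1 and N4 from one molecule, C7 and C9 from the other, in `C=C[N:3]=[N+:1]=[N-:4].CCC(=O)/[CH:9]=[CH:7]/C>>C=C[N:3]1[N:1]=[N:4][C@H:7](C)[C@H:9]1C(=O)CC`. The azide is vinyl azide: a vinyl group on N3, then the chain N3, N1, N4, drawn with a formal plus charge on the central N1 and a formal minus charge on the end atom N4. The other molecule is a ketone with a trans carbon-carbon double bond between C9 and C7. Its carbonyl carbon is attached directly to C9 and carries an ethyl group on its other side. C7 carries a methyl group, and C9 and C7 each have one hydrogen. Two bonds form in this step: N3-C9 closes one side of the ring and N4-C7 closes the other. N3-N1 drops to a single bond, and C9-C7 drops to a single bond. The formal charges on N1 and N4 are gone in the drawn product. That product has a new five-membered ring, with C7 and C9 now saturated stereocentres and N3 bonded to three neighbours, the vinyl group among them.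

The numbers of 48 reactions of our own computing, each, as drawn, a 1,3-dipolar cycloaddition of an azide to an alkene, stand together on a card (a summary in numbers, counted over reactions of one class) of this reaction's class; all of them pair an azide with an (E)-1,2-disubstituted alkene. The level is ωB97M-V/def2-TZVP//B3LYP-D3(BJ)/def2-SVP in the gas phase, the energies are electronic, and a barrier counts from the separated molecules. On the card the middle eight tenths of the barriers run from 12.6 kcal/mol to 20.8 kcal/mol, around a median of 16.8 kcal/mol. The card checks itself: one member is left out and estimated by the median of the rest, and so each in turn; the mean miss is 2.6 kcal/mol, and for 46% of the members the estimate comes within two kcal/mol. Made without this reaction, the estimate is 16.8 kcal/mol. This reaction's barrier from the calculation itself is 19.2 kcal/mol. Against the card's middle eight tenths this barrier lies inside the span. The estimate stands 2.4 kcal/mol too low, which is about as large as the 2.6 kcal/mol that the card errs by on the mean. At the saddle point, eight of ten of the card's reactions show N3-C9 at 2.03 Å to 2.16 Å; estimate 2.08 Å, calculation 2.16 Å; eight of ten of the card's reactions show N4-C7 at 2.05 Å to 2.26 Å; estimate 2.15 Å, calculation 2.07 Å. Of the two forming bonds the estimate makes N4-C7 the longer; in the calculation it is N3-C9: the wrong way round.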